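`Br[C:5]#[N+:9][O-:3].CC/[CH:7]=[CH:8]\C`

The bonds to be made are C5-C7, between the carbon that carries the bromine and the alkene carbon that carries the ethyl group, and O3-C8, between the terminal oxygen and the alkene carbon that carries the methyl group. As drawn, no bond breaks outright. C7-C8 drops to a single bond, and C5-N9 is drawn as a triple bond in the reactant and as a double bond in the product. The whole change, with every reacting atom labelled, is `Br[C:5]#[N+:9][O-:3].CC/[CH:7]=[CH:8]\C>>CC[C@H:7]1[C:5](Br)=[N:9][O:3][C@H:8]1C`.

One partner is bromonitrile oxide, `Br[C:5]#[N+:9][O-:3]`, an open chain of three heavy atoms, C5, N9 and O3, with a bromine atom on C5 as its only substituent. N9 carries a formal positive charge and O3 a formal negative charge. The other partner is `CC/[CH:7]=[CH:8]\C`, an alkene of five carbons. Its two alkene carbons each hold one hydrogen: C7 bears the ethyl group, C8 bears the methyl group, and the two groups are drawn on the same side of the double bond.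

The product, `CC[C@H:7]1[C:5](Br)=[N:9][O:3][C@H:8]1C`, is a dihydroisoxazole, a neutral ring of five atoms that runs O3, N9, C5, C7, C8 and back to O3. Each group from the starting molecules stays on its original atom. The bromine remains on C5, which lies between N9 and C7. The ethyl group sits on C7, the ring atom between C5 and C8. The methyl group sits on C8, the ring atom bonded to O3. C7 and C8 each keep one hydrogen, and both are drawn as stereocentres in the product.

For this reaction's class there is a card, counted over 43 reactions that we computed ourselves; as drawn, each is a 1,3-dipolar cycloaddition of a nitrile oxide to an alkene, and each has a path that joins its two ends; all of them pair a nitrile oxide with a (Z)-1,2-disubstituted alkene, and vary in the group on the nitrile oxide's carbon and in the (Z) group across the double bond from the methyl group. Energies are electronic energies at ωB97M-V/def2-TZVP//B3LYP-D3(BJ)/def2-SVP in the gas phase; a barrier counts from the separated molecules. The card's median barrier is 10.3 kcal/mol, and eight of ten of its barriers lie between 7.0 kcal/mol and 14.9 kcal/mol. As an estimate for a member left out, the median of the others has a mean absolute error of 2.7 kcal/mol; for 37% of the members it lies within two kcal/mol. Left out in its turn, this reaction is given 10.2 kcal/mol. The calculation gives a barrier of 10.3 kcal/mol. This barrier lies inside the span in which eight of ten of the card's barriers lie. The estimate came out 0.1 kcal/mol too low, a miss smaller than the card's mean error of 2.7 kcal/mol. At the saddle point, C5-C7 measures 2.18 Å to 2.34 Å in eight of ten of the card's reactions, 2.24 Å by the card's estimate and 2.30 Å in the calculation; O3-C8 measures 2.32 Å to 2.65 Å in eight of ten of the card's reactions, 2.48 Å by the card's estimate and 2.44 Å in the calculation. As judged by how far its bonds have changed, the saddle point is early.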